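`FC(F)(F)/[CH:2]=[CH:9]/[CH:8]=[CH2:5].FC[CH:3]=[O:4]`

We have two small molecules on the board, and the fluorines catch the eye at once: a trifluoromethyl group sits on C2, at one end of the chain C2, C9, C8, C5, and a fluoromethyl group sits on C3, the carbonyl carbon, whose oxygen is O4. C5, at the other end of the chain, is a plain methylene. Drawn out, the step is `FC(F)(F)/[CH:2]=[CH:9]/[CH:8]=[CH2:5].FC[CH:3]=[O:4]>>FC[C@H:3]1[C@H:2](C(F)(F)F)[CH:9]=[CH:8][CH2:5][O:4]1`. We read off what has to change: C2-C3 forms, C5-O4 forms, C3-O4 drops to a single bond, C2-C9 drops to a single bond, C8-C5 drops to a single bond, and C9-C8 rises to a double bond. A six-membered ring closes.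

The step drawn here, read from left to right, is a hetero-Diels-Alder reaction of a diene with a heterodienophile.

The forecaster judged that a carbonyl partner should be sluggish with nothing to assist it. It reasoned that the trifluoromethyl group would make the diene a poor donor. The forecaster argued that the fluoromethyl group would make the carbonyl carbon electrophilic, and that two electron-poor partners would find little orbital stabilization. The forecaster expected a barrier above that of an ordinary all-carbon pairing of diene and alkene. For the whole step, the forecaster reasoned that two new sigma bonds and a new ring should make it downhill. It thought the strong carbonyl pi bond should leave less to gain than in the all-carbon case.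

The setting, unless another is named: electronic energy, ωB97M-V/def2-TZVP//B3LYP-D3(BJ)/def2-SVP, the gas phase, with a barrier measured from the separated molecules.

The climb from the two molecules to the saddle point comes out as a 24.5 kcal/mol barrier above the separated molecules, in electronic energy at ωB97M-V/def2-TZVP//B3LYP-D3(BJ)/def2-SVP in the gas phase. The blind forecast of 28.0 kcal/mol for the barrier in electronic energy above the separated molecules at ωB97M-V/def2-TZVP//B3LYP-D3(BJ)/def2-SVP in the gas phase was 3.5 kcal/mol too high.

Now we go through the kinds of energy, one column at a time. Zero-point energy is the vibrational energy that a molecule keeps even in its lowest vibrational state. The next column holds a 27.3 kcal/mol barrier above the separated molecules, in electronic energy with zero-point energy at ωB97M-V/def2-TZVP//B3LYP-D3(BJ)/def2-SVP in the gas phase. Enthalpy comes after it, with a 26.0 kcal/mol barrier above the separated molecules, in enthalpy at ωB97M-V/def2-TZVP//B3LYP-D3(BJ)/def2-SVP in the gas phase. For free energy in its harmonic form we write a 41.1 kcal/mol barrier above the separated molecules, in free energy (harmonic, 1 atm) at ωB97M-V/def2-TZVP//B3LYP-D3(BJ)/def2-SVP in the gas phase. Grimme's treatment of the low modes brings a 41.4 kcal/mol barrier above the separated molecules, in free energy (low modes after Grimme, 1 atm) at ωB97M-V/def2-TZVP//B3LYP-D3(BJ)/def2-SVP in the gas phase. The other standard state brings a 39.2 kcal/mol barrier above the separated molecules, in free energy (harmonic, 1 M) at ωB97M-V/def2-TZVP//B3LYP-D3(BJ)/def2-SVP in the gas phase and a 39.5 kcal/mol barrier above the separated molecules, in free energy (low modes after Grimme, 1 M) at ωB97M-V/def2-TZVP//B3LYP-D3(BJ)/def2-SVP in the gas phase.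

So far every column starts from the separated molecules. The two partners can also meet in a complex, and that minimum offers a second zero. From there the calculation has a 26.5 kcal/mol barrier above the complex of the two partners, in electronic energy at ωB97M-V/def2-TZVP//B3LYP-D3(BJ)/def2-SVP in the gas phase. The free-energy column from that zero holds a 30.2 kcal/mol barrier above the complex of the two partners, in free energy (low modes after Grimme, 1 M) at ωB97M-V/def2-TZVP//B3LYP-D3(BJ)/def2-SVP in the gas phase.

We still want the distance between the two zeros themselves. Counted from the complex of the two partners the barrier in electronic energy at B3LYP-D3(BJ)/def2-SVP in the gas phase is 5.9 kcal/mol higher than counted from the separated molecules. Keep basis-set superposition in mind: with a double-zeta basis, partners that sit close use each other's basis functions, so the complex and the saddle point both come out a few kcal/mol too low relative to the separated molecules.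

Now we turn to where the step leads. The geometry level gives a reaction energy of -23.1 kcal/mol between the minima at the two ends of the path, in electronic energy at B3LYP-D3(BJ)/def2-SVP in the gas phase. The path has a reaction energy of -26.5 kcal/mol between the minima at the two ends of the path, in electronic energy at ωB97M-V/def2-TZVP//B3LYP-D3(BJ)/def2-SVP in the gas phase. The molecules show a reaction energy of -29.8 kcal/mol between the separate, relaxed molecules of the two sides, in electronic energy at ωB97M-V/def2-TZVP//B3LYP-D3(BJ)/def2-SVP in the gas phase. The blind forecast of -16.0 kcal/mol for the reaction energy in electronic energy between the separate, relaxed molecules of the two sides at ωB97M-V/def2-TZVP//B3LYP-D3(BJ)/def2-SVP in the gas phase was 13.8 kcal/mol too high.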